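Look at what hangs on the reacting atoms in the drawn reaction: `C/[C:7](=[N:6]\O)[CH:3](N)[OH:1]>>C[C:7]1([OH:1])[N:6](O)[CH:3]1N`. The class of this step gathers steps that start from one molecule, drawn from a public data set and recomputed at one level, in each of which, as here, a carbon-nitrogen bond forms, a carbon-oxygen bond forms, a carbon-oxygen bond breaks and a carbon-nitrogen double bond becomes a single bond. Of a structure only the changing bonds, and which of them have an atom in common, decide on membership; 9 non-hydrogen atoms is the largest member's size. The reactant is an open-chain oxime with no ring in it. C7 carries a methyl group and is joined to N6 by the double bond, and N6 carries its own hydroxyl group. Bonded to C7 stands C3, a carbon with one hydrogen, an amino group and a second hydroxyl group, whose oxygen is O1. In the reactant O1 lies two bonds away from C7, by way of C3, and N6 lies two bonds away from C3, by way of C7. The hydroxyl oxygen O1 changes carbons: C3-O1 breaks and C7-O1 forms. C3-N6 forms in its place, and C7-N6 drops to a single bond. One molecule does all of this, with no partner coming in. The product `C[C:7]1([OH:1])[CH:3](N)[N:6]1O` has a new three-membered ring of C3, N6 and C7. In it C7 bears the methyl and hydroxyl groups, N6 bears a hydroxyl group, and C3 bears the amino group and a hydrogen. In this class one molecule passes through the saddle point; its barriers here are measured from the minimum at the reactant end of the path, at B3LYP-D3(BJ)/def2-SVP, gas phase, on that level's own geometries and harmonic frequencies. At absolute zero the vibrations still hold energy, the zero-point energy; its change up to the saddle point corrects the electronic barrier. In electronic energy the barrier is 59.1 kcal/mol, with zero-point energy 56.6 kcal/mol: this step's correction comes to -2.5 kcal/mol. Four in five of 64 counted steps of the class show a correction from -3.2 kcal/mol to -1.3 kcal/mol, median -2.2 kcal/mol; this step's correction lies inside that range. A margin of 1.0 kcal/mol around the electronic barrier less 2.2 kcal/mol took in at least four in five of these steps: keep it for a further step. The rule's answer for this step is 56.9 kcal/mol, the calculated barrier 56.6 kcal/mol; they part by 0.3 kcal/mol: inside the margin.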